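Here are the ketone, an acetyl methylbenzimidazole, and its iridium hydride partner: `Cn1c([C:4](C)=[O:6])nc2ccccc21.[IrH+:5]<-1<-2<-3<-45(<-[NH2:1]CC[N:7]5S(=O)(=O)c5ccc(C)cc5)<-[c-]5([c]4(C)[c]1(C)[c]3(C)[c]25C)C>>Cn1c([C@@H:4](C)[OH:6])nc2ccccc21.[Ir+:5]<-1<-2<-3<-45([N:7](S(c6ccc(cc6)C)(=O)=O)CC[NH:1]5)<-[c]5(C)[c]1(C)[c-]4(C)[c]3(C)[c]25C`. The structures and energies were obtained with OrbMol v2, a neural network potential. Take the drawing from the far end of the ketone, at the benzene ring, which is fused to an imidazole ring with a methyl group on nitrogen. The carbon between the ring nitrogens carries the acetyl group, where C4 is double-bonded to O6. Now cross to the other molecule and begin at its tolyl ring. A sulfonyl group links that ring to N7, and a carbon chain runs from N7 to N1. Both nitrogens sit on Ir5, which also carries H5, while H1 sits on N1. The step is the reduction of a carbonyl group by an iridium hydride and the amine bound beside it. At the start Ir5 carries pentamethylcyclopentadienyl and a tosylated ethylenediamine. The whole is neutral, as the charges drawn on the metal and on its ring cancel. In the drawing C4-H5 and O6-H1 form, and Ir5-H5 and N1-H1 break. At the start and at the end the two drawn molecules make up one complex.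

The drawing leaves some things open. How far has H5 travelled at the saddle point, and has H1 left N1 by then? What does the climb cost, and where does the step end?

Begin with the hydrogens on the move. In the starting form Ir5-H5 is 1.58 Å, at the top of the barrier 1.91 Å. In the starting form N1-H1 is 1.02 Å, at the top of the barrier 1.12 Å. At the transition state the hydride lies nearer to carbon than to the metal but still bridges both, and the proton is on the move. The angle Ir5-H5-C4 measures 150° at the top of the barrier. The angle N1-H1-O6 measures 162° at the top of the barrier. Next comes the ketone carbon and its oxygen. At the top of the barrier C4-H5 is 1.22 Å, in the final form 1.10 Å. O6-H1 is 0.98 Å in the final form. The saddle-point length of O6-H1 is left out, as the method fixes it less well. O6-C4 runs from 1.22 Å through 1.32 Å at the top of the barrier to 1.41 Å. Last, look at the nitrogens on the metal. In the starting form Ir5-N1 is 2.15 Å, at the top of the barrier 2.11 Å, in the final form 1.98 Å. Ir5-N7 is 2.12 Å in the starting form, 2.08 Å at the top of the barrier and 2.01 Å in the final form.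

Now the energies. OrbMol v2 aims to copy ωB97M-V/def2-TZVPD; a small network trained at this level on similar steps corrected its electronic energies. Zero-point energy is not part of the electronic energies, while a hydrogen moves in this step. The measure is gas-phase electronic energy, from the first minimum. The step takes a climb of 19.1 kcal/mol to the saddle point. The start is one located arrangement of the partners, in one conformer, which need not be the lowest. The step ends 1.1 kcal/mol below its start. The remaining steps of the cycle were left out.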